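I start with what is drawn. The reactant is `C[n:9]1[n:8][cH:7][o:6][c:4]1=O`, a ring of five atoms. N9 carries a methyl group and sits next to the carbonyl carbon C4. C4 bears an exocyclic oxygen and is joined to the ring oxygen O6. O6 is joined to C7, which carries one hydrogen and is doubly bonded to N8. N8 is joined to N9, and that completes the ring.

The products are `C[N-:9][N+:8]#[CH:7]` and `O=[C:4]=[O:6]`. So the ring splits into two fragments. N9-C4 breaks. C7-O6 breaks. No new bond appears between atoms that were apart. C4 leaves with O6 and the exocyclic oxygen. N9, N8 and C7 stay as a chain of three atoms, drawn with a negative charge on N9 and a positive charge on N8. N8-C7 is drawn double in the ring and triple in the product, and C4-O6 goes from single to double. The reacting atoms are the five ring atoms themselves.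

What would one expect from this alone? The forecaster reasoned that N9 shares its lone pair with the carbonyl group at C4, so that N9-C4 should be the more reluctant of the two bonds. It thought that C7-O6 would be the weaker link. The forecaster expected C7-O6 to stretch while the fragment still held on through N9-C4, and it expected N9-C4 to go afterwards. It pictured a single transition state and expected no intermediate. The forecaster argued that the ring gives up its stabilization with no new bond to pay for it, so the climb should be costly. It also judged that the products should lie above the reactant, so the transition state should sit toward the product side.

Now I walk the path. I need conventions before any number: the level is B3LYP-D3(BJ)/def2-SVP in the gas phase and the energies are given in electronic energy, unless something else is named; a barrier is counted from the minimum at the reactant end of the path. Also, bond orders are Wiberg bond orders in the IAO basis and charges are IAO charges.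

I look at the two ring bonds at a point near the reactant end. The calculation finds that 25% into the stretch of the path in which the bonds change, the electronic energy at B3LYP-D3(BJ)/def2-SVP in the gas phase stands at 41.6 kcal/mol above the minimum at the reactant end of the path; N9-C4 is 1.48 Å long (bond order 0.92), C7-O6 is 1.90 Å long (0.65).

Where is the top? According to the calculation, the transition state comes at 54% of the stretch of the path in which the bonds change. For the top itself the calculation gives a barrier of 59.7 kcal/mol in electronic energy above the minimum at the reactant end of the path at B3LYP-D3(BJ)/def2-SVP in the gas phase. On the same geometries a second level gives a barrier of 65.7 kcal/mol in electronic energy above the minimum at the reactant end of the path at ωB97M-V/def2-TZVP//B3LYP-D3(BJ)/def2-SVP in the gas phase. On the height: the blind forecast of 42.0 kcal/mol for the barrier in electronic energy above the minimum at the reactant end of the path at B3LYP-D3(BJ)/def2-SVP in the gas phase came out 17.7 kcal/mol too low.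

How do the two bonds stand at the top? The calculation finds that at the transition state, N9-C4 is less advanced than C7-O6. On the sequence along the whole path: the blind forecast that C7-O6 would change before N9-C4 along the path has the numbers leaning its way: they put C7-O6 ahead, though not by enough on every measure for a firm call. On the position of the top: the forecast that the transition state would be late holds: judged by how far the bond changes have come, the transition state is late.

Next I go to the product end and look again at the same two distances, now between the two departing fragments. The calculation shows that 99% into the stretch of the path in which the bonds change, the electronic energy at B3LYP-D3(BJ)/def2-SVP in the gas phase stands at 48.1 kcal/mol above the minimum at the reactant end of the path; N9-C4 is 2.21 Å long (bond order 0.13), C7-O6 is 2.92 Å long (0.01).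

One question remains: does the path pause anywhere between these points? On the profile, the blind forecast that the path would run in one stage holds: the path runs in one stage.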